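`C/[C:4](c1cccc([N+](=O)[O-])c1)=[S+:7]\[O-:3].FC(F)(F)[C:2]#[CH:1]`

C4, the carbon end of the sulfine `C/[C:4](=[S+:7]\[O-:3])c1cccc([N+](=O)[O-])c1`, carries a methyl group and a nitro-substituted phenyl ring, and a double bond joins it to S7. S7 in turn carries O3. As drawn, S7 bears a formal positive charge and O3 a formal negative charge, and O3 stands cis to the methyl group and trans to the aryl ring across the C4-S7 double bond. The nitro group occupies a meta position of the ring, relative to the ring carbon bonded to C4, and is attached to none of the reacting atoms. The partner, `[CH:1]#[C:2]C(F)(F)F`, is a terminal alkyne: C1 carries a hydrogen, C2 carries a trifluoromethyl group, and a triple bond joins the two carbons. The labelled reaction is `C/[C:4](c1cccc([N+](=O)[O-])c1)=[S+:7]\[O-:3].FC(F)(F)[C:2]#[CH:1]>>C[C@:4]1(c2cccc([N+](=O)[O-])c2)[S:7][O:3][CH:1]=[C:2]1C(F)(F)F`.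

Two bonds form in the same step. C4-C2 forms between the carbon end of the sulfine and the alkyne carbon that bears the trifluoromethyl group, and O3-C1 forms between the oxygen and the alkyne carbon that bears the hydrogen. C4-S7 drops to a single bond, and C2-C1 drops from a triple to a double bond. At the transition state, C4, S7, O3, C1 and C2 form a ring of five atoms.

The product, `C[C@:4]1(c2cccc([N+](=O)[O-])c2)[S:7][O:3][CH:1]=[C:2]1C(F)(F)F`, is an uncharged five-membered ring in which sulfur and oxygen are neighbours. Going round it, S7 is bonded to O3, O3 to C1, C1 to C2 through the double bond, C2 to C4, and C4 back to S7. The methyl group and the nitro-substituted aryl ring both remain on C4, now a saturated ring carbon and a stereocentre. The trifluoromethyl group remains on C2, and the hydrogen remains on C1, the alkene carbon bonded to O3.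

A card of this reaction's class is counted over 33 reactions that we have computed ourselves, each with a path that joins its two ends; each is, as drawn, a 1,3-dipolar cycloaddition of a sulfine (a thiocarbonyl oxide) to an alkyne; all of them are computed here along the path that bonds the substituted carbon of the alkyne to the carbon end of the dipole, and vary in the group trans to the oxygen on the thiocarbonyl S-oxide's methyl-bearing carbon and in the group on the triple bond; this reaction, of which the same holds, is not among them. Energies are electronic energies at ωB97M-V/def2-TZVP//B3LYP-D3(BJ)/def2-SVP in the gas phase; a barrier counts from the separated molecules. On the card the middle eight tenths of the barriers run from 17.0 kcal/mol to 23.7 kcal/mol, around a median of 19.5 kcal/mol: that median is the estimate for this reaction. Tried on its own members, each left out in turn, the median of the others misses the calculated barrier by 1.9 kcal/mol on the mean; 64% of these estimates lie within two kcal/mol. This reaction's calculated barrier is 17.3 kcal/mol. This barrier lies inside the span in which eight of ten of the card's barriers lie. The estimate is 2.2 kcal/mol too high; this miss is about as large as the card's mean error, 1.9 kcal/mol. At the saddle point, for C4-C2 eight of ten of the card's reactions have 2.32 Å to 2.54 Å; their median, the estimate, is 2.41 Å, and the calculation gives 2.39 Å, 0.02 Å from it; for O3-C1 eight of ten of the card's reactions have 1.90 Å to 2.04 Å; their median, the estimate, is 1.97 Å, and the calculation gives 2.00 Å, 0.03 Å from it. Which of the two forming bonds is the longer, the estimate has right: C4-C2. As judged by how far its bonds have changed, the saddle point is early.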